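`C[C:2](C)=[C:4](N)O.C[CH2:7][O:1]N`

Bonds to make, C7-C2 and O1-C4, and the bond to break, C7-O1, all lie in this reaction: `C[C:2](C)=[C:4](N)O.C[CH2:7][O:1]N>>C[C:2](C)([C@:4](N)(O)[O:1]N)[CH2:7]C`. A class here gathers steps in which the same bonds change; in this step a carbon-carbon bond forms, a carbon-oxygen bond forms, a carbon-oxygen bond breaks and a carbon-carbon double bond becomes a single bond; its fellow members are steps that start from two molecules, from a public data set, recomputed here. Of a structure only the changing bonds, and which of them have an atom in common, decide on membership; 10 non-hydrogen atoms is the largest member's size.

One partner is an alkene with no hydrogen on either alkene carbon. C2 carries two methyl groups; C4 carries an amino group and a hydroxyl group, which puts a nitrogen and an oxygen on one end of the double bond and only carbon on the other. The other partner is a chain of four heavy atoms: a methyl group on the methylene carbon C7, then C7 bonded to O1, then O1 bonded to the nitrogen of an amino group. O1 has two neighbours, C7 and that nitrogen, and C7 has the methyl carbon, two hydrogens and O1. Neither molecule carries a formal charge as drawn.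

C7-O1 breaks, which splits the second molecule into an ethyl group and an aminooxy group. Both add across the alkene: C7-C2 forms at the dimethyl end, O1-C4 forms at the other end, and C4-C2 drops to a single bond. At the saddle point the reacting atoms form a ring of four atoms, with C2, C4, O1 and C7 in that sequence round it. New in the product are a centre at C2 with four carbon neighbours, two methyl groups, the ethyl group and C4, and a centre at C4, drawn with a defined configuration, that bears the amino group, the hydroxyl group, the aminooxy oxygen O1 and C2.

Gas phase, electronic energies, barriers from the separated molecules; the geometries come from B3LYP-D3(BJ)/def2-SVP. At B3LYP-D3(BJ)/def2-SVP this step's barrier is 65.4 kcal/mol, at ωB97M-V/def2-TZVP 75.3 kcal/mol: a move by +9.9 kcal/mol. Of its class 179 steps are computed alike: for them that move has a median of +5.3 kcal/mol, and eight of ten lie between +2.7 kcal/mol and +9.2 kcal/mol: this step lies over the upper end of that span. Take the barrier at B3LYP-D3(BJ)/def2-SVP of a next step computed alike and add the median of its class; the barrier at ωB97M-V/def2-TZVP should lie within 3.9 kcal/mol of that: of the steps counted, eight of ten or more bear that out. This step's own barriers, 65.4 kcal/mol at B3LYP-D3(BJ)/def2-SVP and 75.3 kcal/mol at ωB97M-V/def2-TZVP, differ by 9.9 kcal/mol; once the median is added the distance is 4.6 kcal/mol (the sum: 70.7 kcal/mol): outside the allowance. This step is itself among the 179 steps counted.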